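Here is the drawing I start from: `COC(=O)[c:6]1o[cH:9][cH:4][cH:2]1.Fc1cccc([CH:1]=[O:3])c1>>COC(=O)[C@@:6]12O[C@@H:9]([CH:4]=[CH:2]1)[C@@H:1](c1cccc(F)c1)[O:3]2`.

The forecaster thought that the five-membered ring would be a reluctant diene. I hold that thought for a moment and read the structures.

The step drawn here, read from left to right, is a hetero-Diels-Alder reaction of a diene with a heterodienophile.

Partner A is `COC(=O)[c:6]1[cH:2][cH:4][cH:9]o1`, which bears C2, C4, C6 and C9, and partner B is `[O:3]=[CH:1]c1cccc(F)c1`, which bears C1 and O3.

I go through the labels one at a time. C6 and C9 are the two ring carbons bonded to the ring oxygen. C6 carries the ester group. C9 carries a hydrogen. C2 sits next to C6 and C4 sits next to C9. C1 is the aldehyde carbon and O3 is its oxygen. The fluorophenyl ring hangs on C1.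

Now the changes as drawn. Two bonds form, C9-C1 and C6-O3. C1-O3 drops to a single bond. C9-C4 drops to a single bond, and so does C2-C6. C4-C2 rises to a double bond. That settles the bookkeeping.

Back to the forecaster's case. It reasoned that the ester group would pull electron density out of the ring. It thought that this would make the ring a poorer donor. The forecaster judged that the carbonyl pi bond would be a strong bond and a poor dienophile. The forecaster expected the reaction to gain little or nothing electronically. From these thoughts it guessed a value for the barrier. It expected a late transition state, given that weak driving force.

The forecaster also reasoned about the two new bonds. It thought that C9 would be nucleophilic and C1 electrophilic. It expected C9-C1 to be well advanced for that reason. It expected C6-O3 to stay clearly longer, since C6 should be electron-poor.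

I have the forecast. Now I open the calculation.

Unless something else is named, barriers are counted from the separated molecules and given in electronic energy, in the gas phase, at ωB97M-V/def2-TZVP//B3LYP-D3(BJ)/def2-SVP.

The path here is the endo one, and the reacting atoms form a ring of six atoms. The saddle point has a single imaginary frequency of 514i cm-1.

What does the climb cost? I begin with the price of bending the two partners into shape.

The 33.6 kcal/mol of electronic energy to distort partner A, the 21.5 kcal/mol of electronic energy to distort partner B and the electronic interaction energy of -27.3 kcal/mol between them add up to the barrier of 27.8 kcal/mol in electronic energy above the separated molecules at B3LYP-D3(BJ)/def2-SVP in the gas phase.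

Now I take the figure I will carry forward. For the whole climb the calculation has a barrier of 27.1 kcal/mol at ωB97M-V/def2-TZVP//B3LYP-D3(BJ)/def2-SVP in the gas phase, in electronic energy, above the separated molecules.

The blind forecast of 33.0 kcal/mol for the barrier in electronic energy above the separated molecules at ωB97M-V/def2-TZVP//B3LYP-D3(BJ)/def2-SVP in the gas phase lies 5.9 kcal/mol over the calculated value.

Next comes the geometry, one contact at a time. I take the carbon-carbon contact now. The optimised structure has C9-C1 at 1.84 Å at the transition state.

The forecast of 2.02 Å for C9-C1 is 0.18 Å longer than the calculated value.

I move to the carbon-oxygen contact. The same structure has C6-O3 at 1.94 Å.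

The forecast of 2.28 Å for C6-O3 is 0.34 Å longer than the calculated value.

Lengths alone leave one question open. I want to know how far the bonds have come, and for that I need a scale.

By bond order is meant the Wiberg bond order in the IAO basis, by charge the IAO charge, at B3LYP-D3(BJ)/def2-SVP.

I read the two new bonds on that scale. The saddle point carries a C9-C1 bond order of 0.62 at the transition state and a C6-O3 bond order of 0.41.

Then I check the drawn bonds that are changing. Here I find a C1-O3 bond order of 1.28 and a C4-C2 bond order of 1.66. Beside them stand a C9-C4 bond order of 1.16 and a C2-C6 bond order of 1.19.

Now I look at the electrons passing between the two molecules. Partner A has given up 0.29 e of charge at the transition state, and partner B has taken up 0.29 e of charge at the transition state. The orbitals come next. The gap from the HOMO of partner B to the LUMO of partner A at B3LYP-D3(BJ)/def2-SVP, 6.0 eV, is larger than the gap from the HOMO of partner A to the LUMO of partner B at B3LYP-D3(BJ)/def2-SVP, 4.6 eV.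

One last look at the shape of the path. Along the path the bonds change in one stage. For the two new bonds I note a synchronicity of 0.81 at the transition state.

Then the progress of each bond. C9-C1 has made 67% of its change in bond order at the transition state, and C6-O3 has made 46% of its change in bond order. The two forming bonds have made 57% of their change in bond order on average.

The blind forecast that the transition state would be late does not hold: the transition state is central.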